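The chloro member is drawn as `c1ccc([C:1]([CH:3]=[C:8]=[O:4])=[O:2])cc1.Cl[C:10]#[CH:5]>>Cl[c:10]1[o:2][c:1](-c2ccccc2)[cH:3][c:8](=[O:4])[cH:5]1`, and the methoxy member as `c1ccc([C:1]([CH:3]=[C:8]=[O:4])=[O:2])cc1.CO[C:10]#[CH:5]>>CO[c:10]1[o:2][c:1](-c2ccccc2)[cH:3][c:8](=[O:4])[cH:5]1`.

Each of the two reactions drawn here, read from left to right, is a [4+2] cycloaddition of an alpha-oxoketene with an alkyne to a 4H-pyran-4-one.

The single change between the two structures is the group on C10: a chlorine atom in the chloro member, a methoxy group bonded through its oxygen atom in the methoxy member. The alpha-oxoketene is identical in both reactions. Its carbonyl carbon C1 carries a phenyl ring and O2 and is joined to C3, a carbon with one hydrogen. C3 is double-bonded to the ketene carbon C8, which is double-bonded to O4. The alkyne has a triple bond between C10 and C5, and C5 bears a hydrogen. In both members two bonds form, O2-C10 and C8-C5, and no bond breaks as drawn. The varied group stands directly on a reacting atom. C10 is one end of the new O2-C10 bond. C5, the other alkyne carbon, is next to it. Within the ketene chain, O2-C1 drops to a single bond, C1-C3 rises to a double bond and C3-C8 drops to a single bond. The C10-C5 triple bond becomes a ring double bond. Each product is a six-membered ring holding one oxygen atom. In it, O2 lies between C1, with the phenyl ring, and C10, with chlorine or the methoxy group, and C8 is the ring carbonyl carbon bearing O4.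

Every barrier below is computed at B3LYP-D3(BJ)/def2-SVP in the gas phase; a gap is called only where it is larger than 1.0 kcal/mol; either member's barrier starts from the separated molecules; each structure is optimised at B3LYP-D3(BJ)/def2-SVP, and the harmonic frequencies are computed on it at the same level; 298.15 K and 1 atm, ideal gas, are the conditions of the free energies; at the saddle point the two molecules move as one: of two molecules' translation and rotation only one molecule's is left, and the free energy counts that loss where the electronic energy does not. In electronic energy one finds a barrier of 15.0 kcal/mol for the chloro member and of 3.0 kcal/mol for the methoxy member, a gap of 12.0 kcal/mol with the methoxy member as the lower. The chloro member comes to a barrier of 26.7 kcal/mol in free energy, the methoxy member to one of 16.2 kcal/mol; the gap is 10.5 kcal/mol, and the lower barrier is the methoxy member's. Going from electronic energy to free energy, the barrier of the chloro member moves by +11.7 kcal/mol, that of the methoxy member by +13.2 kcal/mol; the methoxy member's barrier less the chloro member's makes a gap of -12.0 kcal/mol before the change and of -10.5 kcal/mol after, a move of 1.5 kcal/mol. With 301 pairs of 218 reactions of this class counted, a single barrier moves by a median of 12.7 kcal/mol, the gap of a pair by a median of 0.5 kcal/mol, signs left aside; eight of ten gaps stay within 0.8 kcal/mol; counted over the 196 pairs whose gap is called in electronic energy: the same order in free energy in 170, the other order in none, too close to call in 26; this pair is among those counted. With a further pair of the class in view, the estimate of the gap in free energy is the gap in electronic energy, to within 0.8 kcal/mol in eight cases of ten; a barrier by itself moves by 12.7 kcal/mol in the median, at least twice as far as a gap (0.5 kcal/mol); these numbers leave aside how near the harmonic treatment comes to the truth. Here the gap moves by 1.5 kcal/mol, which is beyond the allowance of 0.8 kcal/mol; the order of the two holds, with the methoxy member the lower in electronic energy as in free energy.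

How often such an estimate holds was counted on some computed cases of the class; for further cases it may hold less often.

Outside that comparison, on the same geometries, the more reliable ωB97M-V/def2-TZVP gives electronic barriers of 22.8 kcal/mol for the chloro member and 9.9 kcal/mol for the methoxy member.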